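`CC(C)C[C:10]([C:8](C)=[O:3])=[C:4]=[O:5].C[C:9]#[CH:2]>>CC(C)C[c:10]1[c:8](C)[o:3][c:9](C)[cH:2][c:4]1=[O:5]`

`COC[C:10](=[C:4]=[O:5])[C:8](C)=[O:3].C[C:9]#[CH:2]>>COC[c:10]1[c:4](=[O:5])[cH:2][c:9](C)[o:3][c:8]1C`

Each of the two reactions drawn here, read from left to right, is a [4+2] cycloaddition of an alpha-oxoketene with an alkyne to a 4H-pyran-4-one.

The single change between the two structures is the group on C10 of the oxoketene: isobutyl in the isobutyl member, methoxymethyl in the methoxymethyl member. All else is common to both. Each oxoketene also carries on C10 an acetyl group, with C8 as its carbonyl carbon and O3 as its oxygen, and C10 is doubly bonded to C4, which is doubly bonded to O5. The partner in each member is propyne: C9 bears the methyl group and C2 bears the hydrogen. Two bonds form, O3-C9 and C4-C2, and no bond breaks as drawn. C8-C10 rises to a double bond, O3-C8 drops to a single bond, C10-C4 drops to a single bond, and the triple bond C9-C2 drops to a double bond. The varied group sits on C10, an atom that takes part in neither new bond and stands next to C4, one end of the new bond C4-C2. Each product is a pyranone with a six-membered ring that holds one oxygen atom. Its ring runs O3, C8, C10, C4, C2, C9, with O5 as the carbonyl oxygen on C4, methyl groups on C8 and C9, and the varied group on C10.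

At 1.0 kcal/mol or less a gap counts as too close to call; each structure is the one optimised in the gas phase, with the solvent model added by a single-point calculation; either member's barrier starts from the separated molecules; every barrier below is an electronic energy at B3LYP-D3(BJ)/def2-SVP. In the gas phase one finds a barrier of 15.9 kcal/mol for the isobutyl member and of 13.4 kcal/mol for the methoxymethyl member; the methoxymethyl member's is the lower by 2.5 kcal/mol. The barriers in a conductor-like polarizable continuum model of toluene are 17.0 kcal/mol for the isobutyl member and 14.7 kcal/mol for the methoxymethyl member; between the two lies a gap of 2.3 kcal/mol, the methoxymethyl member being the lower. The barriers move by +1.1 kcal/mol for the isobutyl member and by +1.3 kcal/mol for the methoxymethyl member between the gas phase and the conductor-like model of toluene; with its sign, as the methoxymethyl member's barrier less the isobutyl member's, the gap reads -2.5 kcal/mol and then -2.3 kcal/mol: a move of 0.2 kcal/mol. Taking the counted pairs of the class together, 299 pairs of 216 reactions, the same change of medium moves a barrier by 1.4 kcal/mol in the median and a pair's gap by 0.2 kcal/mol, sizes without sign; eight of ten gaps move by 0.4 kcal/mol or less; of the 196 pairs whose gap is called in the gas phase, the order in the conductor-like model of toluene is the same in 181, the reverse in none and too close to call in 15; the count takes in this pair too. As for a further pair of this class, the gap in the gas phase stands for the gap in the conductor-like model of toluene, give or take 0.4 kcal/mol in eight cases of ten; a single barrier is another matter: its median move, 1.4 kcal/mol, is at least twice the gap's, 0.2 kcal/mol; these numbers leave aside how near the continuum model comes to the truth. This pair's gap moves by 0.2 kcal/mol, within the allowance of 0.4 kcal/mol; the order of the two holds, with the methoxymethyl member the lower in the gas phase as in the conductor-like model of toluene.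

How often such an estimate holds was counted on some computed cases of the class; for further cases it may hold less often.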